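`C[C:5]1=[CH:1][CH2:3][N:6]=[N:2][CH2:4]1`

The bonds to name are C3-N6, C4-N2, C3-C1, C5-C4, C1-C5 and N2-N6, all of them in the step `C[C:5]1=[CH:1][CH2:3][N:6]=[N:2][CH2:4]1>>C[C:5]([CH:1]=[CH2:3])=[CH2:4].[N:6]#[N:2]`. The step drawn here, read from left to right, is a retro-Diels-Alder loss of dinitrogen from a 3,6-dihydropyridazine to a diene. The reactant `C[C:5]1=[CH:1][CH2:3][N:6]=[N:2][CH2:4]1` is a six-membered ring of four carbon atoms and two nitrogen atoms, linked in the sequence C5, C1, C3, N6, N2, C4 and back to C5. It holds two double bonds: C1-C5 between two carbon atoms and N2-N6 between the two nitrogen atoms. C5 carries the methyl group, the sole substituent on the ring, and bears no hydrogen, while C1 bears one hydrogen. C3 and C4 are methylene carbons, each bonded to one ring nitrogen: C3 to N6 and C4 to N2. The nitrogen atoms bear no hydrogen, and their only neighbours are ring atoms. The drawn structure carries no formal charge. Two bonds break, C3-N6 and C4-N2, and these are the two links between the nitrogen pair and the carbon framework. With both lost, the ring opens. C1-C5 drops to a single bond, C3-C1 rises to a double bond, and C5-C4 rises to a double bond. N2-N6 rises to a triple bond. The products are the open-chain diene `[CH2:3]=[CH:1][C:5](=[CH2:4])C`, in which C3 and C4 are methylene ends and C5 keeps its methyl group, and dinitrogen, `N#N`. Counted from the reactant at its lowest located minimum: electronic energies, gas phase, geometries from B3LYP-D3(BJ)/def2-SVP throughout. 0.0 kcal/mol: by so much this step's barrier moves from B3LYP/def2-SVP, 10.8 kcal/mol, to B3LYP-D3(BJ)/def2-SVP, 10.8 kcal/mol. That move has a median of -0.2 kcal/mol in its class (326 steps computed alike) and runs from -0.8 kcal/mol to +0.4 kcal/mol in eight of ten: this step lies inside that span. A small median move, -0.2 kcal/mol: on a next step of this class computed alike allow for 0.6 kcal/mol around the barrier at B3LYP/def2-SVP with the median added: so near the sum came to the barrier at B3LYP-D3(BJ)/def2-SVP in eight of ten or more of these steps. Held against this step: the sum, 10.6 kcal/mol, lies 0.2 kcal/mol from the barrier at B3LYP-D3(BJ)/def2-SVP, 10.8 kcal/mol: inside the allowance.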